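On the left of `C[CH:2](C)[C@H:1](N)[C@H:9](O)[CH:6]=O>>N/[CH:1]=[CH:9]\O.C[CH:2](C)[CH:6]=O` an amino group sits on C1 and a hydroxyl group on C9, two neighbouring carbons of one open chain. C1 also carries an isopropyl group through its branching carbon C2, which bears two methyl groups and one hydrogen. C9 also carries a formyl group, whose carbon is C6, with its oxygen and its hydrogen. Both C1 and C9 are drawn as stereocentres, and each bears one hydrogen. A class means here the same pattern of bonds that form, break or change their order, between the same elements; its members are steps of two public data sets, computed anew. The left side holds one molecule, an amino hydroxy aldehyde, and the right side holds two, so one chain comes apart into two pieces with no partner involved. Four carbons take part, linked in the chain in the order C2, C1, C9, C6. C1-C2 breaks, which takes the isopropyl group off C1. C9-C6 breaks, which takes the formyl group off C9. C2-C6 forms, joining the two groups that have come away to each other. C9-C1 rises to a double bond. All four changes belong to the same step, and at the saddle point the reacting atoms form a ring of four atoms. No hydrogen changes its place, and the amino group, the hydroxyl group and the two methyl groups keep their bonds. What comes out is isobutyraldehyde, `CC(C)C=O`, with the isopropyl group now on the formyl carbon, and `N/[CH:1]=[CH:9]\O`, an enol with an amino group on its other alkene carbon, where C1 and C9 have lost their stereocentres.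
Electronic energies in the gas phase, barriers from the minimum at the reactant end of the path; both levels on geometries from B3LYP-D3(BJ)/def2-SVP. 66.2 kcal/mol at B3LYP/def2-SVP, 65.3 kcal/mol at B3LYP-D3(BJ)/def2-SVP: this step's barrier moves by -0.9 kcal/mol between the two. The 413 steps of its class computed alike show -0.5 kcal/mol in the median for that change, eight of ten between -1.3 kcal/mol and +0.1 kcal/mol: this step lies inside that span. Between B3LYP/def2-SVP and B3LYP-D3(BJ)/def2-SVP the class's median move is small, -0.5 kcal/mol: on a next step of this class computed alike it is the allowance that counts: 0.8 kcal/mol around the barrier at B3LYP/def2-SVP with the median added, as in eight of ten or more of these steps. On this step itself 66.2 kcal/mol with the median added gives 65.7 kcal/mol, 0.4 kcal/mol from the 65.3 kcal/mol at B3LYP-D3(BJ)/def2-SVP: within that allowance; with nothing added the two barriers lie 0.9 kcal/mol apart; this step is one of the 413 steps counted.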